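Four bonds have to change in `C[C:6]1(C)[C:2](=O)[CH:3]=[C:7]1C=O>>C[C:6](C)=[C:7](C=O)[CH:3]=[C:2]=O`: C2-C6, C2-C3, C7-C6 and C3-C7. Of these, C2-C6 is the one that breaks, and no bond forms between atoms that were unbonded on the left. The other three are already there and only change their order.

Start with the left side as a bench chemist draws it. It is a four-membered ring of C2, C3, C7 and C6. C2 is the ketone carbon, C3 carries one hydrogen, C7 carries the aldehyde group, and C6 carries two methyl groups. The ring double bond lies between C3 and C7. C6 is the one ring atom with no double bond to anything, and a single bond ties it to the ketone carbon C2.

Now cut that tie. C2-C6 breaks, the ring opens, and the four ring carbons become an open chain running C6, C7, C3, C2. C2-C3 rises to a double bond. The oxygen stays on C2, and this gives a ketene end: C3, C2 and the oxygen in a row, joined by two double bonds. C7-C6 rises to a double bond, with the two methyl groups on C6. C3-C7 drops to a single bond.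

Count the double bonds between carbons as a check on the drawing. The left side has one, between C3 and C7. The right side has two, C2-C3 and C7-C6. The aldehyde group stays on C7, and neither it nor the methyl groups appear among the bonds that change. One molecule goes in and one molecule comes out, with nothing added and nothing lost.

How high is the barrier to this ring opening?

Energies are electronic, at B3LYP-D3(BJ)/def2-SVP; the barrier is counted from the minimum at the reactant end of the path; each number in a solvent rests on single points at the gas-phase geometries and is set against the gas phase; 0.5 kcal/mol or less counts as about the same.

The calculation gives the ring opening a barrier of 27.5 kcal/mol in the gas phase.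

Acetonitrile raises the barrier by 1.0 kcal/mol in the conductor-like model and raises it by 1.2 kcal/mol in SMD.

Toluene raises the barrier by 0.6 kcal/mol in the conductor-like model and raises it by 0.7 kcal/mol in SMD.

Between the two solvents in the conductor-like model the barrier differs by 0.4 kcal/mol, which counts as about the same.

Charges are IAO charges.

The labelled atoms are the four ring carbons as drawn, namely the ketone carbon C2, C3 with its hydrogen, C7 with the aldehyde group and C6 with the two methyl groups, and at them C2-C6 breaks, C2-C3 and C7-C6 rise to double bonds and C3-C7 drops to a single bond.

Signs aside, the labelled atoms bear about as much charge at the transition state as at the reactant end of the path.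

Of every 100 steps computed alike whose labelled atoms bear about as much charge, signs aside, at the transition state, acetonitrile in the conductor-like model lowers the barrier in 51, leaves it about the same in 33 and raises it in 16: this step is one of the 16 with the higher barrier; in SMD acetonitrile raises this step's barrier.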